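At the reactant end of the path, before any bond has started to change, there is one molecule and no partner. The step as drawn is `CCc1ccc(/[N:3]=[C:8](\C)[N:1]=[N+:7]=[N-:4])cc1>>CCc1ccc(-[n:3]2[c:8](C)[n:1][n:7][n:4]2)cc1`. As drawn, from left to right, this step is an azide-tetrazole ring closure.

The reactant, `CCc1ccc(/[N:3]=[C:8](\C)[N:1]=[N+:7]=[N-:4])cc1`, holds its reacting atoms in an open chain of five: N3, C8, N1, N7, N4. N3 is joined to C8 by a double bond and carries an aryl ring. That ring is a benzene ring with an ethyl group on the carbon opposite the one bonded to N3. C8 carries a methyl group, and its remaining neighbour is N1, where the azide group begins. Within the azide group, N1 is joined to N7 and N7 to N4, each by a drawn double bond. N7 bears the formal positive charge and N4 the formal negative charge.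

The product, `CCc1ccc(-[n:3]2[n:4][n:7][n:1][c:8]2C)cc1`, is a tetrazole: it holds a five-membered ring of four nitrogen atoms and one carbon atom, and it is drawn with no formal charges. Its ring atoms run N3, C8, N1, N7, N4 and back to N3. Reactant and product are isomers, and no atom enters or leaves.

One bond forms in this step: N3-N4, which closes the ring between the two ends of the chain. No bond breaks as drawn. Read in one alternating form of the ring, N3-C8 and N1-N7 each drop to a single bond and C8-N1 rises to a double bond. N7-N4, the outer bond of the azide group, ends up inside the ring.

The groups at the reacting atoms stay where they are from one end of the path to the other: the aryl ring on N3 and the methyl group on C8. N1, N7 and N4 carry no substituent in either structure, and N4, the atom that receives the new bond from N3, is the bare end of the azide group.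

Energies are electronic, at B3LYP-D3(BJ)/def2-SVP in the gas phase, counted from the minimum at the reactant end of the path; how far a bond has come means the share made of its change in Wiberg bond order between the path's two ends. This step's barrier is 13.9 kcal/mol and its reaction energy -12.5 kcal/mol. The saddle point has N3-N4 at 2.17 Å (bond order 0.33). At the saddle point the forming bond has come 24% of its way; its class, 382 steps computed alike, has a median of 36%, with eight of ten from 23% to 39%: this step lies at the lower edge of that span, within a point of its end. These steps split at their median reaction energy, +0.9 kcal/mol: the half with the lower reaction energies has its saddle points at a median of 25%, the other half at 38%: in this class the bonds have come less far at the saddle points of the steps with the lower reaction energies; this step is of the half with the lower reaction energies. Three classes computed alike, in the order of their median reaction energies, each with that median and with the median of how far the bonds have come at its saddle points: 158 steps of the kind a 1,3-dipolar cycloaddition of an azimine to an alkyne: -51.5 kcal/mol, 30%; 434 steps of the kind a 1,3-dipolar cycloaddition of an azide to an alkene: -21.0 kcal/mol, 35%; this step's own class, 382 steps: +0.9 kcal/mol, 36%. In this step's class the bonds have come within 13 points of the class's median in eight of ten or more of the steps: so much to allow for on a next step of the class; less far the lower that next step's reaction energy. At the more reliable ωB97M-V/def2-TZVP the median reaction energy for this step's class would be about -5 kcal/mol in place of +0.9 kcal/mol, so over half of the steps counted for it are downhill, not uphill.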